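Let us look at the two molecules before anything else. `C=C/[CH:2]=[N+:6](/C)[O-:8]` carries a vinyl group on C2 and a methyl group on N6, and O8 is bonded to N6; N6 holds the formal positive charge and O8 the formal negative one. `COB(OC)[C:1]#[CH:3]` has a hydrogen on C3, while C1 bears the boron with its two methoxy groups. The reaction as drawn is `C=C/[CH:2]=[N+:6](/C)[O-:8].COB(OC)[C:1]#[CH:3]>>C=C[C@@H:2]1[N:6](C)[O:8][C:1](B(OC)OC)=[CH:3]1`. The step drawn here, read from left to right, is a 1,3-dipolar cycloaddition of a nitrone to an alkyne.

What can we read off that drawing? Two bonds form, C2-C3 and O8-C1. C2-N6 drops to a single bond, and C3-C1, drawn triple on the left, is drawn double on the right. The vinyl group stays on C2, and the boron stays on C1, which is now bonded to O8. At the saddle point the reacting atoms form a ring of five atoms.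

We have one set of structures to work with: the saddle point and the minima on both sides were optimised at B3LYP-D3(BJ)/def2-SVP, and each other level is a single point on those structures. So our questions are these. How high is the barrier at the geometry's own level? What does the reaction energy come to there? And how far do the numbers differ from one level to the next?

Here the level is B3LYP-D3(BJ)/def2-SVP in the gas phase, energies are told in electronic energy and a barrier is measured from the separated molecules, save where something else is named. For this step the calculation gives a 7.2 kcal/mol barrier in electronic energy above the separated molecules at B3LYP-D3(BJ)/def2-SVP in the gas phase. Between the two sides we find a reaction energy that comes to -38.3 kcal/mol in electronic energy between the separate, relaxed molecules of the two sides at B3LYP-D3(BJ)/def2-SVP in the gas phase.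

Now let us take the dispersion term away and leave the basis set alone. The same structures then carry a 15.4 kcal/mol barrier in electronic energy above the separated molecules at B3LYP/def2-SVP//B3LYP-D3(BJ)/def2-SVP in the gas phase. For the two sides this level has a reaction energy that comes to -32.1 kcal/mol in electronic energy between the separate, relaxed molecules of the two sides at B3LYP/def2-SVP//B3LYP-D3(BJ)/def2-SVP in the gas phase. At B3LYP-D3(BJ)/def2-SVP, in electronic energy, the D3(BJ) dispersion term lowers the barrier, counted from the separated molecules, by 8.2 kcal/mol.

Next we put the dispersion term back and change the basis set. The next single point brings a 6.5 kcal/mol barrier in electronic energy above the separated molecules at B3LYP-D3(BJ)/6-31G(d)//B3LYP-D3(BJ)/def2-SVP in the gas phase. Alongside it stands a reaction energy that comes to -39.3 kcal/mol in electronic energy between the separate, relaxed molecules of the two sides at B3LYP-D3(BJ)/6-31G(d)//B3LYP-D3(BJ)/def2-SVP in the gas phase. Going from B3LYP-D3(BJ)/def2-SVP to B3LYP-D3(BJ)/6-31G(d)//B3LYP-D3(BJ)/def2-SVP, in electronic energy in the gas phase, moves the barrier, counted from the separated molecules, by 0.7 kcal/mol: the two values count as about the same.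

A further basis set follows on the same footing. Here we write down a 13.0 kcal/mol barrier in electronic energy above the separated molecules at B3LYP-D3(BJ)/def2-TZVP//B3LYP-D3(BJ)/def2-SVP in the gas phase. Beside it we note a reaction energy that comes to -30.7 kcal/mol in electronic energy between the separate, relaxed molecules of the two sides at B3LYP-D3(BJ)/def2-TZVP//B3LYP-D3(BJ)/def2-SVP in the gas phase. Going from B3LYP-D3(BJ)/def2-SVP to B3LYP-D3(BJ)/def2-TZVP//B3LYP-D3(BJ)/def2-SVP, in electronic energy in the gas phase, raises the barrier, counted from the separated molecules, by 5.8 kcal/mol.

Now we change the functional as well, and two basis sets come with it. With the first of them the board shows a 12.8 kcal/mol barrier in electronic energy above the separated molecules at ωB97X-D/6-311+G(d,p)//B3LYP-D3(BJ)/def2-SVP in the gas phase. The two sides stand apart by a reaction energy that comes to -38.2 kcal/mol in electronic energy between the separate, relaxed molecules of the two sides at ωB97X-D/6-311+G(d,p)//B3LYP-D3(BJ)/def2-SVP in the gas phase. Going from B3LYP-D3(BJ)/def2-SVP to ωB97X-D/6-311+G(d,p)//B3LYP-D3(BJ)/def2-SVP, in electronic energy in the gas phase, raises the barrier, counted from the separated molecules, by 5.6 kcal/mol.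

The last entry on our board is a 14.4 kcal/mol barrier in electronic energy above the separated molecules at ωB97X-D/def2-TZVP//B3LYP-D3(BJ)/def2-SVP in the gas phase. With it we write a reaction energy that comes to -37.4 kcal/mol in electronic energy between the separate, relaxed molecules of the two sides at ωB97X-D/def2-TZVP//B3LYP-D3(BJ)/def2-SVP in the gas phase. Going from B3LYP-D3(BJ)/def2-SVP to ωB97X-D/def2-TZVP//B3LYP-D3(BJ)/def2-SVP, in electronic energy in the gas phase, raises the barrier, counted from the separated molecules, by 7.2 kcal/mol.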